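`C=[C:8]([O:6][CH:5]=O)[O:3]N`

Look for four bonds as you read this reaction from left to right, C5-O3, C5-O6, C8-O3 and C8-O6: `C=[C:8]([O:6][CH:5]=O)[O:3]N>>C=[C:8]=[O:6].N[O:3][CH:5]=O`. By its class are meant the steps of two public data sets, computed anew, that share its pattern of bonds formed, broken and changed in order between the same elements.

What do you have on the left? The reactant `C=[C:8]([O:3]N)[O:6][CH:5]=O` is a single molecule, an alkene with a methylene group at one end of its carbon-carbon double bond and C8 at the other. C8 carries no hydrogen: its two remaining bonds go to the oxygens O6 and O3. What hangs on those oxygens? O6 carries a formyl group, whose carbon is C5, and C5 bears one hydrogen and a doubly bonded oxygen of its own. O3 carries an amino group through an oxygen-nitrogen bond. You therefore start with two oxygens on one carbon, and C5 is bonded to O6 alone of the two.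

Now the changes. C5-O3 is the one bond to be made, and C5-O6 and C8-O3 are the two to be broken, while C8-O6 rises to a double bond. Which atoms make up the reacting core? C5, O3, C8 and O6: at the saddle point the reacting atoms form a ring of four atoms. The methylene group, the amino group and the doubly bonded oxygen on C5 are attached to that core, and none of their bonds stands among the four you looked for.

What comes out? Two molecules do: the ketene `C=[C:8]=[O:6]`, whose C8 now bears two double bonds, and `N[O:3][CH:5]=O`, in which O3 joins the amino group to the formyl group.

Gas phase, electronic energies, barriers from the minimum at the reactant end of the path; the geometries come from B3LYP-D3(BJ)/def2-SVP. 42.6 kcal/mol at B3LYP/def2-SVP, 41.8 kcal/mol at B3LYP-D3(BJ)/def2-SVP: this step's barrier moves by -0.8 kcal/mol between the two. That move has a median of -0.7 kcal/mol in its class (112 steps computed alike) and runs from -1.5 kcal/mol to -0.1 kcal/mol in eight of ten: this step lies inside that span. The barrier at B3LYP/def2-SVP with the class's median added came within 0.8 kcal/mol of the barrier at B3LYP-D3(BJ)/def2-SVP in eight of ten or more of these steps: allow for as much on a next step of the class. On this step itself 42.6 kcal/mol with the median added gives 41.9 kcal/mol, 0.1 kcal/mol from the 41.8 kcal/mol at B3LYP-D3(BJ)/def2-SVP: within that allowance; without the median added the miss is 0.8 kcal/mol; this step is itself among the 112 steps counted.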